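`[H]/N=[C:6]1/[N:7]=[C:9](OC)C[O:5]1>>CO[C:9]1([N:7]=[C:6]=N)C[O:5]1` is the first reaction, and `N[c:1]1[cH:4][cH:11][c:10](O)[nH:2]1>>N[C+:1]1[CH:4]=[C-:11][C@H:10](O)[NH:2]1` is the second reaction. Each arrow has a single molecule to its left and a single molecule to its right, and the two equations have no atom in common.

What goes into the first reaction is `[H]/N=[C:6]1/[N:7]=[C:9](OC)C[O:5]1`, a ring of five atoms. Going round it, one meets O5, C6, N7, C9 and an unlabelled methylene carbon that leads back to O5. C6 stands between the ring oxygen and the ring nitrogen. Outside the ring it carries a double bond to an imine nitrogen that bears one hydrogen. C9 is double-bonded to N7 and carries a methoxy group.

Two bonds to O5 are at stake. C6-O5 breaks, which opens the five-membered ring at the carbon with the imine group. C9-O5 forms, which ties the oxygen to the carbon with the methoxy group. O5 keeps its bond to the methylene carbon throughout.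

The nitrogen between the two carbons changes its bonds in the drawing. C9-N7 drops to a single bond. C6-N7 rises to a double bond. At the transition state the reacting atoms O5, C6, N7 and C9 form a ring of four atoms.

The product is `CO[C:9]1([N:7]=[C:6]=N)C[O:5]1`. Its ring has three atoms: C9, the methylene carbon and O5. C9 is now a saturated carbon with four single bonds, to O5, to the methylene carbon, to the methoxy oxygen and to N7. From N7 a chain runs outward in which C6 holds two double bonds, one to N7 and one to the terminal nitrogen that still bears its hydrogen. New at the end are the three-membered ether ring and the cumulated nitrogen-carbon-nitrogen unit, and the five-membered ring is gone. All six bonds to hydrogen atoms stand unchanged on both sides: three in the methoxy group, two in the methylene group and one on the imine nitrogen.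

The level is ωB97M-V/def2-TZVP on geometries from B3LYP-D3(BJ)/def2-SVP in the gas phase throughout; each barrier is counted from the minimum at the reactant end of the path. Temperature 298.15 K; zero-point and thermal terms from a frequency calculation at B3LYP-D3(BJ)/def2-SVP. The barrier of the first reaction, kind by kind, in kcal/mol: 64.6 (electronic energy), 61.2 (with zero-point energy), 61.7 (enthalpy), 60.7 (free energy, harmonic, 1 atm), 60.8 (free energy, low modes after Grimme, 1 M).

Into the second reaction goes `N[c:1]1[cH:4][cH:11][c:10](O)[nH:2]1`, a pyrrole. Its five ring atoms are C1, C4, C11, C10 and N2. C1 bears an amino group and C10 a hydroxy group, and both flank N2, which carries a hydrogen. C4 and C11 each carry one hydrogen, and the one on C11 is H11.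

One hydrogen moves to the neighbouring carbon. C11-H11 breaks and C10-H11 forms. At the transition state three of the six named atoms, C10, C11 and H11, form a ring, and a bond that changes lies outside it.

`N[C+:1]1[CH:4]=[C-:11][C@H:10](O)[NH:2]1` is the product. C10 is now saturated and holds the hydroxy group, the former H11, N2 and C11. C11 has given up its hydrogen and is drawn with a formal negative charge and a double bond to C4. C1, still with its amino group, is drawn with a formal positive charge. The ring keeps its five atoms, and the amino group, the hydroxy group and the ring nitrogen with its hydrogen are carried through.

From electronic energy to free energy, the second reaction's barrier in kcal/mol reads 65.2 (electronic energy), 62.5 (zero-point energy added), 62.1 (enthalpy), 63.1 (free energy, harmonic, 1 atm), 63.0 (free energy, low modes after Grimme, 1 M).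

A move of the standard state from 1 atm to 1 M changes neither free-energy barrier: one species goes in and one saddle point comes out in each reaction. What is left of the last step once the standard state is set aside, about +0.1 in the first reaction and about -0.2 kcal/mol in the second, is the low modes' treatment after Grimme.

Laid next to each other, the drawings have several things in common. Each starting molecule is a five-membered ring with heteroatoms in it and with heteroatom groups on two ring carbons. Each has six bonds to hydrogen atoms. In each, one atom leaves a ring carbon and lands on another carbon. O5 goes from C6 to C9. H11 goes from C11 to C10.

The differences are plain too. The first reaction rebuilds its skeleton, trading a ring of five for a ring of three and a chain, and all atoms of its product are drawn neutral. The second reaction keeps its ring and ends with two formal charges and a new stereocentre at the carbon with the hydroxy group. The migrating atom is a ring oxygen in one case and a hydrogen on a ring carbon in the other.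

Read off the bonds that change, one or more of the bonds that form or break in the second reaction end at a hydrogen atom, in the first reaction none does; both start from one molecule and end as one.

The shift of the ring oxygen belongs to a family of its own: among the 2,894 reactions from one molecule with no hydrogen among the atoms whose bonds form or break, whose changing bonds close a ring of four, the zero-point step has a median of -1.9 and its first and last tenth at -3.3 and -0.8 kcal/mol: the first reaction's, -3.4 kcal/mol, lies below the first. On the pyrrole side, -2.7 kcal/mol is the second reaction's zero-point step; the 830 reactions from one molecule, where a hydrogen goes from carbon to carbon, have a median of -3.7, with the first tenth at -5.2 and the last at -2.7 kcal/mol: it lies just at the last.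

Both molecules carry six bonds to hydrogen atoms, and zero-point energy shifts the first reaction's barrier by -3.4 and the second reaction's by -2.7 kcal/mol; 0.7 kcal/mol lies between the two steps, and the lower one is the first reaction's. In the pyrrole the bond C11-H11 breaks and the bond C10-H11 forms; above 2,500 cm-1 the first reaction has six modes in the reactant and six at the saddle point, the second six and five; in both the first count equals the number of bonds to hydrogen atoms. Of the two zero-point steps the modes above 2,500 cm-1 give -0.2 in the first reaction and -4.6 kcal/mol in the second, 4.4 kcal/mol apart, the lower in the second reaction; all other modes together give -3.2 in the first and +1.9 kcal/mol in the second. Hydrogen is among the shifting atoms on the pyrrole alone, and against the run of pairs of this kind, of which 79 in 100 show it, the reaction with a hydrogen among the atoms whose bonds form or break does not have the lower zero-point step.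

Across the two molecules, in electronic energy the two barriers lie within 1.0 kcal/mol of each other; in free energy (low modes after Grimme, 1 M) the second reaction's is the higher by 2.2 kcal/mol.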